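`C[C:9](C)=[CH:1][CH2:7][O:2][S@:8](=O)c1cccc(F)c1`

Both reactions share one skeleton and one rearrangement. C9 carries two methyl groups and is double-bonded to C1; C1 is bonded to C7, C7 to O2, and O2 to the sulfur atom S8, which also holds a second oxygen. The 3-fluorophenyl member is drawn as `C[C:9](C)=[CH:1][CH2:7][O:2][S@:8](=O)c1cccc(F)c1>>C[C:9](C)([CH:1]=[CH2:7])[S:8](=O)(c1cccc(F)c1)=[O:2]`, and the cyclopropyl member as `C[C:9](C)=[CH:1][CH2:7][O:2][S@:8](=O)C1CC1>>C[C:9](C)([CH:1]=[CH2:7])[S:8](=O)(C1CC1)=[O:2]`. In each drawing C9-S8 forms and C7-O2 breaks. C1-C7 rises to a double bond, C9-C1 drops to a single bond, and O2-S8 rises to a double bond. The reacting atoms C9, C1, C7, O2 and S8 form a ring of five atoms at the transition state.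

The one change is the group on S8: a cyclopropyl ring in one reactant, a 3-fluorophenyl ring in the other. This group is bonded directly to S8, an atom that gains a bond in the step, and C7 is reached from S8 through O2. What does the exchange do to the barrier? How far has each reacting bond come at the transition state? Where does the step end?

Unless the sentence names something else, read every energy as electronic energy at ωB97M-V/def2-TZVP on geometries from B3LYP-D3(BJ)/def2-SVP in the gas phase and every barrier as measured from the reactant at its lowest located minimum. For the barrier, going from the cyclopropyl member to the 3-fluorophenyl member raises the barrier in electronic energy above the reactant at its lowest located minimum at ωB97M-V/def2-TZVP//B3LYP-D3(BJ)/def2-SVP in the gas phase by 2.2 kcal/mol, from 33.6 kcal/mol to 35.8 kcal/mol.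

Now the transition states. The bond orders are of Wiberg's kind, in the IAO basis, at B3LYP-D3(BJ)/def2-SVP. The group stands on S8. The bond to ask about next is therefore C9-S8, and then the bond that breaks, C7-O2. How do these two bonds stand against each other within each member? C7-O2 is further along than C9-S8 at the transition state of the 3-fluorophenyl member, and at the transition state of the cyclopropyl member, C9-S8 is less advanced than C7-O2. Set side by side, the two members are about the same in the C9-S8 distance, the C7-O2 distance, the share of its change in bond order that C9-S8 has made and the share of its change in bond order that C7-O2 has made, all at the transition state. As for the place on the path, the transition state is central in both members.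

Each product has S8 bonded to C9 and to both oxygens, with the double bond now between C1 and C7. For the energy of this end point, the reaction energy in electronic energy between the reactant and the product, each at its lowest located minimum at ωB97M-V/def2-TZVP//B3LYP-D3(BJ)/def2-SVP in the gas phase for the 3-fluorophenyl member, -8.2 kcal/mol, is higher than that for the cyclopropyl member, -12.0 kcal/mol.

The geometry calculation has its own pair of barriers: the barrier in electronic energy above the reactant at its lowest located minimum at B3LYP-D3(BJ)/def2-SVP in the gas phase for the cyclopropyl member, 32.1 kcal/mol, is lower than that for the 3-fluorophenyl member, 35.7 kcal/mol.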